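Take the drawing alone: `CC(C)(C)[N:6]=[N+:1]=[N-:8].C[C:7](CO)=[CH2:3]>>CC(C)(C)[N:6]1[N:1]=[N:8][C@:7](C)(CO)[CH2:3]1`. The forecaster thought first that the double bond would be unactivated. As drawn, from left to right, this step is a 1,3-dipolar cycloaddition of an azide to an alkene. Partner A is `CC(C)(C)[N:6]=[N+:1]=[N-:8]`, which bears N1, N6 and N8, and partner B is `[CH2:3]=[C:7](C)CO`, which bears C3 and C7.

What can be read off before anything is computed? N6 carries the tert-butyl group, N1 is the middle nitrogen and N8 the terminal one. C3 is a methylene end, and C7 bears a methyl group and a hydroxymethyl group. The bonds N6-C3 and N8-C7 form, and a ring of five atoms closes: N6, N1, N8, C7 and C3. N6-N1 drops to a single bond, and so does C3-C7. The drawing leaves three matters open: how high the barrier is, how long the two forming bonds are at the saddle point, and where on the path that saddle point lies.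

The forecaster reasoned from the groups on C7. It judged that neither the methyl group nor the hydroxymethyl group would activate the alkene. It reasoned that the hydroxyl stood too far from the reacting carbons to conjugate. It expected the barrier of an unactivated pair, raised by the tert-butyl group on the azide and by the substituents on the alkene. The forecaster also expected the bending of the azide and the pyramidalizing of the alkene carbons to cost a good deal. The forecaster expected the two forming bonds to be unequal. N6-C3 should be the shorter and more developed bond, since C3 was a plain methylene end. N8-C7 should trail it, since C7 was becoming quaternary. The forecaster pictured the transition state roughly midway along the path.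

Now the calculation, one question at a time. Does the path need one saddle point, or does it pause on the way? The path has a single stage. Before any height is named, note that the level is ωB97M-V/def2-TZVP//B3LYP-D3(BJ)/def2-SVP in the gas phase, the energies are given in electronic energy and a barrier is counted from the complex of the two partners, unless something else is named. How high is the climb? Level after level on the same structures (the saddle point and the minima on both sides, from B3LYP-D3(BJ)/def2-SVP), the barrier in electronic energy above the complex of the two partners in the gas phase reads 20.4 kcal/mol at B3LYP-D3(BJ)/def2-SVP, 19.2 kcal/mol at B3LYP-D3(BJ)/6-31G(d), 24.3 kcal/mol at M06-2X/6-311+G(d,p), 23.7 kcal/mol at ωB97X-D/def2-SVP and 24.9 kcal/mol at ωB97M-V/def2-TZVP. The blind forecast of 21.0 kcal/mol for the barrier in electronic energy above the complex of the two partners at ωB97M-V/def2-TZVP//B3LYP-D3(BJ)/def2-SVP in the gas phase came out 3.9 kcal/mol too low.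

How much rests on treating the molecules in the gas phase? Going from the gas phase to the SMD (solvation model based on density) continuum model of toluene at B3LYP-D3(BJ)/def2-SVP, in electronic energy, moves the barrier, counted from the separated molecules, by 0.1 kcal/mol: the two values count as about the same. Next to it, going from the gas phase to the SMD (solvation model based on density) continuum model of acetonitrile at B3LYP-D3(BJ)/def2-SVP, in electronic energy, raises the barrier, counted from the separated molecules, by 1.3 kcal/mol. And what lies at the far end of the climb? The step comes with a -27.0 kcal/mol reaction energy at ωB97M-V/def2-TZVP//B3LYP-D3(BJ)/def2-SVP in the gas phase, in electronic energy, between the minima at the two ends of the path.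

What does each partner pay to reach the saddle point, and what does it get back? The electronic distortion energy of partner B at B3LYP-D3(BJ)/def2-SVP in the gas phase, 8.4 kcal/mol, is smaller than that of partner A, 22.4 kcal/mol. Against those costs stands an electronic interaction energy of -18.3 kcal/mol between the two distorted partners at the transition state at B3LYP-D3(BJ)/def2-SVP in the gas phase. Which orbital pairing deserves attention between these two molecules? The gap from the HOMO of partner A to the LUMO of partner B at B3LYP-D3(BJ)/def2-SVP, 7.0 eV, is larger than the gap from the HOMO of partner B to the LUMO of partner A at B3LYP-D3(BJ)/def2-SVP, 6.4 eV.

Next the geometry, where the structure itself can answer. What is the distance across the first new link? The optimised saddle point has N6-C3 at 2.16 Å at the transition state. The forecast of 2.10 Å for N6-C3 came out 0.06 Å too short, which counts as a hit. What about the other forming bond? The same structure has N8-C7 at 2.17 Å. The forecast of 2.40 Å for N8-C7 came out 0.23 Å too long. For scale, the finished ring has N6-C3 at 1.46 Å at the product end of the path and N8-C7 at 1.50 Å.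

For what comes next, charges are IAO charges and bond orders are Wiberg bond orders in the IAO basis, at B3LYP-D3(BJ)/def2-SVP. Does charge pass between the partners on the way? Partner A has taken up 0.04 e of charge at the transition state, and partner B has given up 0.04 e of charge at the transition state. What bonding do the new links carry at the saddle point? The computed structure has an N6-C3 bond order of 0.34 at the transition state and an N8-C7 bond order of 0.34. The bonds already present in the partners carry an N6-N1 bond order of 1.46, a C3-C7 bond order of 1.52 and an N1-N8 bond order of 2.04. Where does that place the structure along the path? N6-C3 stands at 34% of its change in bond order, and N8-C7 stands at 35% of its change in bond order. On average the two forming bonds stand at 35% of their change in bond order. The blind forecast that the transition state would be central does not hold: the saddle point is early.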